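What is the barrier of the step `C[C:3](C)=[S+:4][O-:5].Clc1ccc([C:2]#[CH:8])cc1>>C[C:3]1(C)[S:4][O:5][CH:8]=[C:2]1c1ccc(Cl)cc1`, and how does its number vary with the kind of energy in which it is quoted?

Two bonds have to be made, C3-C2 and O5-C8, and no bond is drawn as broken. C3-S4, double in `C[C:3](C)=[S+:4][O-:5]`, drops to a single bond in the product, and C2-C8, triple in `[CH:8]#[C:2]c1ccc(Cl)cc1`, stands as a double bond in the new ring. That ring, as drawn in the product, holds C3, S4, O5, C8 and C2, five atoms in all, with the two methyl groups on C3 and the chlorophenyl group on C2. The step drawn here, read from left to right, is a 1,3-dipolar cycloaddition of a sulfine (a thiocarbonyl oxide) to an alkyne.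

Three things remain open. How high does the saddle point stand above the separated molecules? How far does that height move from one kind of energy to the next? And where does the step end?

Throughout, here the level is ωB97M-V/def2-TZVP//B3LYP-D3(BJ)/def2-SVP in the gas phase, energies are told in electronic energy and a barrier is measured from the separated molecules, save where something else is named. On this footing the step carries a barrier that comes to 23.7 kcal/mol in electronic energy above the separated molecules at ωB97M-V/def2-TZVP//B3LYP-D3(BJ)/def2-SVP in the gas phase.

The first move away from the bare electronic energy is to zero-point energy, where the step carries a barrier that comes to 24.7 kcal/mol in electronic energy with zero-point energy above the separated molecules at ωB97M-V/def2-TZVP//B3LYP-D3(BJ)/def2-SVP in the gas phase. Seen at the geometry level, going from electronic energy to electronic energy with zero-point energy at B3LYP-D3(BJ)/def2-SVP in the gas phase moves the barrier, counted from the separated molecules, by 1.0 kcal/mol: the two values count as about the same.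

Enthalpy comes next, and the calculation finds a barrier that comes to 24.1 kcal/mol in enthalpy above the separated molecules at ωB97M-V/def2-TZVP//B3LYP-D3(BJ)/def2-SVP in the gas phase. The same comparison reads likewise here: going from electronic energy to enthalpy at B3LYP-D3(BJ)/def2-SVP in the gas phase moves the barrier, counted from the separated molecules, by 0.4 kcal/mol: the two values count as about the same.

The free energy of activation is the difference in Gibbs free energy between the saddle point and the separated reactants, each taken in a chosen standard state.

For the harmonic treatment the step carries a barrier that comes to 37.5 kcal/mol in free energy (harmonic, 1 atm) above the separated molecules at ωB97M-V/def2-TZVP//B3LYP-D3(BJ)/def2-SVP in the gas phase. At the geometry level, going from electronic energy to free energy (harmonic, 1 atm) at B3LYP-D3(BJ)/def2-SVP in the gas phase raises the barrier, counted from the separated molecules, by 13.8 kcal/mol.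

Treating the low modes after Grimme brings a barrier that comes to 38.3 kcal/mol in free energy (low modes after Grimme, 1 atm) above the separated molecules at ωB97M-V/def2-TZVP//B3LYP-D3(BJ)/def2-SVP in the gas phase.

The standard state is the remaining choice. Its change gives a barrier that comes to 35.6 kcal/mol in free energy (harmonic, 1 M) above the separated molecules at ωB97M-V/def2-TZVP//B3LYP-D3(BJ)/def2-SVP in the gas phase for the harmonic treatment. With the low modes after Grimme, the same change gives a barrier that comes to 36.5 kcal/mol in free energy (low modes after Grimme, 1 M) above the separated molecules at ωB97M-V/def2-TZVP//B3LYP-D3(BJ)/def2-SVP in the gas phase.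

Last comes the end of the path. The step has a reaction energy of -39.1 kcal/mol in electronic energy between the minima at the two ends of the path at ωB97M-V/def2-TZVP//B3LYP-D3(BJ)/def2-SVP in the gas phase. The step shows a reaction energy of -47.3 kcal/mol in electronic energy between the minima at the two ends of the path at B3LYP-D3(BJ)/def2-SVP in the gas phase.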